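In `Fc1ccc(-[c:7]2[n:10][n:1][cH:4][n:11][n:9]2)cc1.[CH:3]#[CH:6]>>Fc1ccc([C@@:7]23[N:10]=[N:1][C@@H:4]([N:11]=[N:9]2)[CH:6]=[CH:3]3)cc1`, the bonds to be made are C7-C3 and C4-C6, and every other change is a change of bond order. As drawn, from left to right, this step is a Diels-Alder reaction of an azine with an alkyne. The azine `Fc1ccc(-[c:7]2[n:10][n:1][cH:4][n:11][n:9]2)cc1` is a tetrazine, a six-membered ring of four nitrogen atoms and two carbon atoms. The nitrogen atoms stand in two adjacent pairs, N10 beside N1 and N9 beside N11, and these pairs separate C7 from C4, which face each other across the ring. C7 bears a para-fluorophenyl group and C4 bears a hydrogen atom. The alkyne `[CH:3]#[CH:6]` is acetylene, whose carbon atoms C3 and C6 each bear one hydrogen atom. Within the ring, C7-N9, C7-N10, N11-C4 and N1-C4 each drop to a single bond, while N9-N11 and N10-N1 each rise to a double bond. C3-C6 drops from a triple bond to a double bond. New in the product `Fc1ccc([C@:7]23[CH:3]=[CH:6][C@H:4]([N:11]=[N:9]2)[N:1]=[N:10]3)cc1` is a bicyclic cage: C7 and C4 are bridgeheads joined by three bridges of two atoms each, and any two bridges close a six-membered ring. C7 now bears the fluorophenyl group, N9, N10 and C3; C4 bears its hydrogen atom, N1, N11 and C6; C3 and C6 are alkene carbons. Barriers from the separated molecules, in electronic energy, in the gas phase, on geometries optimised at B3LYP-D3(BJ)/def2-SVP. This step's barrier is 21.8 kcal/mol at B3LYP/def2-SVP and 14.6 kcal/mol at B3LYP-D3(BJ)/def2-SVP: it moves by -7.2 kcal/mol. Over 182 steps of the class, computed alike, that change has a median of -9.1 kcal/mol; its middle eight tenths run from -10.9 kcal/mol to -7.2 kcal/mol: this step lies at the upper edge of that span. The barrier at B3LYP-D3(BJ)/def2-SVP of a next step computed alike is estimated by its barrier at B3LYP/def2-SVP with the class's median added, give or take 1.9 kcal/mol: it held in eight of ten or more of these steps. If nothing is added, this step's barrier at B3LYP/def2-SVP is 7.2 kcal/mol off the one at B3LYP-D3(BJ)/def2-SVP; with the median added the sum reads 12.7 kcal/mol and misses by 1.9 kcal/mol: within the allowance. This step is itself among the 182 steps counted.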